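Start with the ring of atoms in which the bonds change, five of them, and read it off the step as drawn: `[CH2:1]=[S+:2][O-:3].CC(C)C(=O)[CH:7]=[CH2:4]>>CC(C)C(=O)[C@@H:7]1[CH2:1][S:2][O:3][CH2:4]1`. The step drawn here, read from left to right, is a 1,3-dipolar cycloaddition of a sulfine (a thiocarbonyl oxide) to an alkene.

What do you have on the left? Two molecules. The first is the sulfine, a chain of three atoms: the methylene carbon C1, then S2 with a formal positive charge, then O3 with a formal negative charge. The second is an isopropyl vinyl ketone: C7 is the vinyl carbon bonded to the carbonyl carbon, and C4 is its methylene end. And on the right? You find a saturated ring of five atoms with sulfur and oxygen as neighbours. Which bonds are new? Two form: C1-C7 joins the carbon of the sulfine to the vinyl carbon next to the carbonyl, and O3-C4 joins the oxygen of the sulfine to the methylene end. What is gone? Two double bonds: C1-S2 drops to a single bond, and C7-C4 drops to a single bond. What sits at the reacting atoms on the right? The isopropyl carbonyl group hangs on the ring at C7, a stereocentre drawn with one configuration; C1 and C4 are ring methylene groups, and S2 and O3 carry no formal charge.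

Energies, geometries and harmonic frequencies alike come from B3LYP-D3(BJ)/def2-SVP, gas phase; both reaction energies are differences between the separate, relaxed molecules of the two sides, product side less reactant side; throughout this class two molecules become one; free energies are for ideal gases at 298.15 K, each species at 1 atm. The correction of this step is +17.2 kcal/mol: its reaction energy is -43.5 kcal/mol in electronic energy and -26.3 kcal/mol in free energy. The entropy term alone comes to +13.0 kcal/mol: the product is one molecule where two moved and turned freely, and that motion is now vibration; zero-point energy and thermal enthalpy make up the other +4.2 kcal/mol of the correction. Over 22,021 computed steps of every class in which two molecules become one (up to 28 non-hydrogen atoms), the corrections have their median at +18.1 kcal/mol; +16.1 kcal/mol to +19.7 kcal/mol holds four in five; so a step of no known class is estimated by its electronic reaction energy plus 18.1 kcal/mol, with 2.0 kcal/mol as the margin. The margin is too narrow for some kinds of joining, though, whose correction is only about 15 kcal/mol. Among 512 counted steps of this class the median correction is +18.6 kcal/mol; +17.7 kcal/mol to +19.7 kcal/mol holds four in five; the step told here stands under that range. For a further step of the class: add 18.6 kcal/mol to its electronic reaction energy to obtain the one in free energy; margin 1.1 kcal/mol, as far as that range reaches from the median; such a margin covers the correction alone and says nothing of how accurate either reaction energy is. On this step the coarser rule gives -25.4 kcal/mol against -26.3 kcal/mol computed: 0.9 kcal/mol apart, inside the coarser rule's margin of 2.0 kcal/mol. By the class's rule the estimate is -43.5 kcal/mol plus 18.6 kcal/mol, or -24.9 kcal/mol: a gap of 1.4 kcal/mol to the computed -26.3 kcal/mol, outside that rule's margin of 1.1 kcal/mol; here the coarser rule comes nearer. A basis as small as def2-SVP describes oxidised sulfur poorly. B3LYP-D3(BJ)/def2-SVP puts this step's electronic reaction energy too low: on the same geometries ωB97M-V/def2-TZVP gives -34.6 kcal/mol.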